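`CC(=O)[CH:7]=[N+:2]=[N-:3].CC(C)(C)C[C:6]#[CH:4]`

The question is how far the barrier and the reaction energy of a single step differ from level to level of theory.

On the diazo carbon C7 sit an acetyl group and one hydrogen, and C7 is joined to N2, which is joined to the terminal N3. In the alkyne, C6 carries a neopentyl group, and its neighbour C4 carries one hydrogen. The reaction as drawn is `CC(=O)[CH:7]=[N+:2]=[N-:3].CC(C)(C)C[C:6]#[CH:4]>>CC(=O)[C@H:7]1[N:2]=[N:3][CH:4]=[C:6]1CC(C)(C)C`. The step drawn here, read from left to right, is a 1,3-dipolar cycloaddition of a diazo compound to an alkyne. Two bonds form, C7-C6 and N3-C4, and the product holds a five-membered ring made of C7, N2, N3, C4 and C6. C7-N2 drops to a single bond, and C6-C4 drops to a double bond. At the saddle point the reacting atoms form a ring of five atoms, and the shape is s-trans: the oxygen of the carbonyl group on C7 stands on the side of its bond to C7 away from the double bond C7-N2.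

The saddle point and the minima on both sides were optimised at B3LYP-D3(BJ)/def2-SVP, and every other level is a single point on those geometries. What does each other level do to the barrier? How high is the barrier at each level? And what reaction energy does each level give?

The setting, unless another is named: electronic energy, B3LYP-D3(BJ)/def2-SVP, the gas phase, with a barrier measured from the separated molecules. Keeping the functional and changing the basis set, with B3LYP-D3(BJ)/def2-SVP as the reference, B3LYP-D3(BJ)/def2-TZVP//B3LYP-D3(BJ)/def2-SVP gives a barrier, counted from the separated molecules, that is 3.8 kcal/mol higher, in electronic energy in the gas phase. On the original basis set with a second functional, with B3LYP-D3(BJ)/def2-SVP as the reference, PBE0-D3(BJ)/def2-SVP//B3LYP-D3(BJ)/def2-SVP moves the barrier, counted from the separated molecules, by no more than 0.5 kcal/mol, in electronic energy in the gas phase: the two values count as about the same. For that second functional on the other basis set, with B3LYP-D3(BJ)/def2-SVP as the reference, PBE0-D3(BJ)/def2-TZVP//B3LYP-D3(BJ)/def2-SVP gives a barrier, counted from the separated molecules, that is 2.6 kcal/mol higher, in electronic energy in the gas phase. A third functional comes with two basis sets of its own, and on the first of them with B3LYP-D3(BJ)/def2-SVP as the reference, ωB97X-D/6-311+G(d,p)//B3LYP-D3(BJ)/def2-SVP gives a barrier, counted from the separated molecules, that is 5.0 kcal/mol higher, in electronic energy in the gas phase. On the second of them, with B3LYP-D3(BJ)/def2-SVP as the reference, ωB97X-D/def2-TZVP//B3LYP-D3(BJ)/def2-SVP gives a barrier, counted from the separated molecules, that is 7.0 kcal/mol higher, in electronic energy in the gas phase.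

The barriers themselves come next, in the same order of levels. With the saddle point and the minima on both sides kept as optimised at B3LYP-D3(BJ)/def2-SVP, the barrier in electronic energy above the separated molecules in the gas phase comes to 14.0 kcal/mol at B3LYP-D3(BJ)/def2-SVP, 17.8 kcal/mol at B3LYP-D3(BJ)/def2-TZVP, 13.5 kcal/mol at PBE0-D3(BJ)/def2-SVP, 16.6 kcal/mol at PBE0-D3(BJ)/def2-TZVP, 19.0 kcal/mol at ωB97X-D/6-311+G(d,p) and 21.0 kcal/mol at ωB97X-D/def2-TZVP.

Now the reaction energies, level by level. The step starts from a reaction energy of -47.2 kcal/mol in electronic energy between the separate, relaxed molecules of the two sides at B3LYP-D3(BJ)/def2-SVP in the gas phase. The next entry is a reaction energy of -40.3 kcal/mol in electronic energy between the separate, relaxed molecules of the two sides at B3LYP-D3(BJ)/def2-TZVP//B3LYP-D3(BJ)/def2-SVP in the gas phase. The second functional brings a reaction energy of -55.7 kcal/mol in electronic energy between the separate, relaxed molecules of the two sides at PBE0-D3(BJ)/def2-SVP//B3LYP-D3(BJ)/def2-SVP in the gas phase. On its other basis set there stands a reaction energy of -50.5 kcal/mol in electronic energy between the separate, relaxed molecules of the two sides at PBE0-D3(BJ)/def2-TZVP//B3LYP-D3(BJ)/def2-SVP in the gas phase. The third functional brings a reaction energy of -49.5 kcal/mol in electronic energy between the separate, relaxed molecules of the two sides at ωB97X-D/6-311+G(d,p)//B3LYP-D3(BJ)/def2-SVP in the gas phase. The last case is a reaction energy of -47.3 kcal/mol in electronic energy between the separate, relaxed molecules of the two sides at ωB97X-D/def2-TZVP//B3LYP-D3(BJ)/def2-SVP in the gas phase.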